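Begin with the first molecule, `Cl[C:8]#[N+:9][O-:4]`. C8 bears a chlorine and is triple-bonded to N9, which bears the positive charge, and N9 is joined to O4, which bears the negative charge. The second molecule, `COC(=O)[C:1](CO)=[CH2:5]`, holds the double bond C1-C5. C5 is a methylene end with only hydrogen on it. C1 carries two groups, the ester group and the hydroxymethyl group, so it has no hydrogen.

What can these two make? C8 and O4 must each bond to one end of C1-C5, and that can happen in two ways. On the path named substituted carbon at carbon, C8-C1 forms and O4-C5 forms: `Cl[C:8]#[N+:9][O-:4].COC(=O)[C:1](CO)=[CH2:5]>>COC(=O)[C@@:1]1(CO)[C:8](Cl)=[N:9][O:4][CH2:5]1`. On the path named substituted carbon at oxygen, C8-C5 forms and O4-C1 forms: `Cl[C:8]#[N+:9][O-:4].COC(=O)[C:1](CO)=[CH2:5]>>COC(=O)[C@:1]1(CO)[O:4][N:9]=[C:8](Cl)[CH2:5]1`. In both, C1-C5 drops to a single bond, C8-N9 drops to a double bond, and each product holds a five-membered ring. In `COC(=O)[C@:1]1(CO)[CH2:5][O:4][N:9]=[C:8]1Cl` C1 is bonded to C8, and in `COC(=O)[C@@:1]1(CO)[CH2:5][C:8](Cl)=[N:9][O:4]1` C1 is bonded to O4.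

What might one expect from the structures alone? The forecaster reasoned that O4 should be the nucleophilic end of the first molecule and that C8 should be its electrophilic end. It mistook C1 for the electrophilic end of the alkene, though the ester group makes C5 that end, and it reasoned that O4 should therefore prefer C1 and that C8 should prefer the open C5. The forecaster thought that a bond from C8 to C1 would push the chlorine into the space of the ester group and the hydroxymethyl group. The forecaster expected that the substituted carbon at oxygen path would have the lower barrier.

Energies are given in electronic energy at ωB97M-V/def2-TZVP//B3LYP-D3(BJ)/def2-SVP in the gas phase, unless something else is named, and a barrier is counted from the separated molecules. On the two barriers, the blind forecast that the substituted carbon at oxygen path would have the lower barrier does not hold: the barrier in electronic energy above the separated molecules at ωB97M-V/def2-TZVP//B3LYP-D3(BJ)/def2-SVP in the gas phase on the substituted carbon at oxygen path, 6.3 kcal/mol, and that on the substituted carbon at carbon path, 7.1 kcal/mol, are about the same.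

How far apart do the paths stand? In the calculation, the barrier in electronic energy above the separated molecules at ωB97M-V/def2-TZVP//B3LYP-D3(BJ)/def2-SVP in the gas phase of the substituted carbon at carbon path and that of the substituted carbon at oxygen path lie 0.8 kcal/mol apart, which counts as about the same. The substituted carbon at oxygen path and the substituted carbon at carbon path lie too close to name a winner.

What do the two transition states look like? Both have the ester carbonyl group s-trans to the reacting double bond C1-C5, with the reacting atoms in a ring of five atoms. By bond order is meant the Wiberg bond order in the IAO basis, by charge the IAO charge, at B3LYP-D3(BJ)/def2-SVP. In the computed structures, on average the two forming bonds stand at 25% of their change in bond order at the transition state of the substituted carbon at carbon path. At the transition state of the substituted carbon at carbon path, O4-C5 and C8-C1 are about equally far along. Turning to the other path, on average the two forming bonds stand at 20% of their change in bond order at the transition state of the substituted carbon at oxygen path. The synchronicity at the transition state of the substituted carbon at carbon path, 0.93, is larger than that at the transition state of the substituted carbon at oxygen path, 0.74. As for the position on the path, the transition state is early in both paths.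

What do the computed charges add? The two paths are about the same in the charge on C8 and the charge on O4, all at the transition state. The two carbons of the alkene come next, with a charge of -0.08 e on C1 at the transition state of the substituted carbon at carbon path and a charge of -0.21 e on C5. On the other path the same atoms carry a charge of -0.03 e on C1 at the transition state of the substituted carbon at oxygen path and a charge of -0.27 e on C5.

What about the two products? The reaction energy in electronic energy between the separate, relaxed molecules of the two sides at ωB97M-V/def2-TZVP//B3LYP-D3(BJ)/def2-SVP in the gas phase on the substituted carbon at oxygen path, -60.8 kcal/mol, is lower than that on the substituted carbon at carbon path, -56.8 kcal/mol.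

Last comes a second pair of barriers: the barrier in electronic energy above the separated molecules at B3LYP-D3(BJ)/def2-SVP in the gas phase on the substituted carbon at oxygen path, 1.0 kcal/mol, and that on the substituted carbon at carbon path, 1.4 kcal/mol, are about the same.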